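Student: When somebody quotes "the barrier" of this cycloaddition, which number do they mean?

Tutor: Let us begin with the molecules as drawn. One partner is `[CH:5]#[N+:9][O-:3]`, a chain of three atoms: C5 bears one hydrogen, N9 carries the formal positive charge and O3 the formal negative one. The other partner is `COC(=O)[C:7](SC)=[CH2:4]`. Its C4 is a plain methylene end. Its C7 bears both the methyl ester group and the methylthio group. In the product `COC(=O)[C@@:7]1(SC)[O:3][N:9]=[CH:5][CH2:4]1` two new bonds are drawn: C5-C4 forms and O3-C7 forms. The reacting atoms form a ring of five atoms at the transition state, where the ester carbonyl group is s-trans to the reacting C7-C4 double bond.

A forecaster who saw only these structures reasoned as follows. The forecaster thought that the ester group would leave C4 poor in electrons, a partner for the carbon end of the three-atom chain. It reasoned that the methylthio group could support positive character at C7 through its lone pair, a partner for the oxygen end. The two groups together were expected to bring the barrier below that of a plain terminal alkene. For the reaction energy the forecaster argued that two pi bonds would be traded for two sigma bonds, and it expected the lost conjugation of the ester group to trim the release somewhat.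

Now the numbers need a convention: barriers are counted from the separated molecules; unless something else is named they are given in electronic energy, in the gas phase, at ωB97M-V/def2-TZVP//B3LYP-D3(BJ)/def2-SVP. In that convention the saddle point shows a barrier in electronic energy above the separated molecules at ωB97M-V/def2-TZVP//B3LYP-D3(BJ)/def2-SVP in the gas phase that comes to 9.9 kcal/mol. On the height of the climb, the blind forecast of 11.5 kcal/mol for the barrier in electronic energy above the separated molecules at ωB97M-V/def2-TZVP//B3LYP-D3(BJ)/def2-SVP in the gas phase lies 1.6 kcal/mol over the calculated value and counts as a hit. The product side comes with a reaction energy of -48.8 kcal/mol in electronic energy between the separate, relaxed molecules of the two sides at ωB97M-V/def2-TZVP//B3LYP-D3(BJ)/def2-SVP in the gas phase. The blind forecast of -40.0 kcal/mol for the reaction energy in electronic energy between the separate, relaxed molecules of the two sides at ωB97M-V/def2-TZVP//B3LYP-D3(BJ)/def2-SVP in the gas phase lies 8.8 kcal/mol over the calculated value.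

Next, change the kind of energy and keep the saddle point. As a start, going from electronic energy to electronic energy with zero-point energy at B3LYP-D3(BJ)/def2-SVP in the gas phase raises the barrier, counted from the separated molecules, by 1.4 kcal/mol. One kind further, going from electronic energy to enthalpy at B3LYP-D3(BJ)/def2-SVP in the gas phase moves the barrier, counted from the separated molecules, by 0.4 kcal/mol, which counts as about the same. With the thermal and entropic terms included, going from electronic energy to free energy (harmonic, 1 atm) at B3LYP-D3(BJ)/def2-SVP in the gas phase raises the barrier, counted from the separated molecules, by 12.8 kcal/mol. Treating the low modes differently, going from electronic energy to free energy (low modes after Grimme, 1 atm) at B3LYP-D3(BJ)/def2-SVP in the gas phase raises the barrier, counted from the separated molecules, by 12.9 kcal/mol. The standard state is the agreed concentration at which every dissolved species is taken. With the standard state changed, the calculation gives a barrier in free energy (harmonic, 1 M) above the separated molecules at ωB97M-V/def2-TZVP//B3LYP-D3(BJ)/def2-SVP in the gas phase that comes to 20.7 kcal/mol.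

Finally, the starting point of the count. The two partners can form a complex ahead of the saddle point, and from there one finds a barrier in electronic energy above the complex of the two partners at ωB97M-V/def2-TZVP//B3LYP-D3(BJ)/def2-SVP in the gas phase that comes to 14.5 kcal/mol. At the level of the geometries, counted from the complex of the two partners the barrier in electronic energy at B3LYP-D3(BJ)/def2-SVP in the gas phase is 6.8 kcal/mol higher than counted from the separated molecules. The depth of the complex is no sharp number here: in a double-zeta basis close partners borrow each other's basis functions, and that lowers both the complex and the transition state by a few kcal/mol against the separated molecules.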